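`[N-:2]=[N+:5]=[O:4].COC(=O)O[CH:6]=[CH2:8]>>COC(=O)O[C@@H:6]1[O:4][N:5]=[N:2][CH2:8]1`

`[N-:2]=[N+:5]=[O:4].CC(C)(C)[CH:6]=[CH2:8]>>CC(C)(C)[C@H:6]1[O:4][N:5]=[N:2][CH2:8]1`

The two reactions drawn here belong to one class: read from left to right, each is a 1,3-dipolar cycloaddition of nitrous oxide to an alkene.

Nitrous oxide is the same partner in both reactions: an unbranched chain of three atoms, with N5 at its centre carrying the formal positive charge, N2 at one end carrying the formal negative charge, and O4 at the other end. Each alkene likewise offers a carbon-carbon double bond, C6-C8, in which C8 is a methylene end and C6 bears one hydrogen and one substituent. In both reactions two bonds form: O4-C6 joins the oxygen end of the partner to the substituted carbon, and N2-C8 joins its nitrogen end to the methylene carbon. In the same step, C6-C8 drops to a single bond and O4-N5 drops to a single bond. The one group that is changed stands directly on C6, an atom that gains a bond. In the methoxycarbonyloxy member, C6 is attached through an oxygen atom to a carbonyl carbon that carries a methoxy group. In the tert-butyl member, C6 is attached to a carbon that carries three methyl groups. Each product is a ring of five atoms, running C6, O4, N5, N2, C8 and back to C6, with a nitrogen-nitrogen double bond and the changed group on C6.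

Either member's barrier starts from the separated molecules; each structure is the one optimised at B3LYP-D3(BJ)/def2-SVP, whatever the level of its energy; which barrier is the lower is said only for gaps over 1.0 kcal/mol; the barriers are given in electronic energy, in the gas phase.

The barriers at B3LYP-D3(BJ)/def2-SVP are 22.9 kcal/mol for the methoxycarbonyloxy member and 21.6 kcal/mol for the tert-butyl member; the tert-butyl member's is the lower by 1.3 kcal/mol.

The methoxycarbonyloxy member's barrier stands at 25.9 kcal/mol and the tert-butyl member's at 24.9 kcal/mol at B3LYP-D3(BJ)/def2-TZVP; with 1.0 kcal/mol between the two, the barriers are too close to call.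

Set against B3LYP-D3(BJ)/def2-SVP, B3LYP-D3(BJ)/def2-TZVP moves the methoxycarbonyloxy member's barrier by +3.0 kcal/mol and the tert-butyl member's by +3.3 kcal/mol; with its sign, as the tert-butyl member's barrier less the methoxycarbonyloxy member's, the gap reads -1.3 kcal/mol and then -1.0 kcal/mol: a move of 0.3 kcal/mol.

Across 245 counted pairs of 216 reactions in this class, a gap moves by 0.2 kcal/mol in the median where a barrier moves by 3.3 kcal/mol (sizes alone), and by 0.5 kcal/mol or less in eight pairs of ten; of the 136 pairs with a called gap at B3LYP-D3(BJ)/def2-SVP the order is the same at B3LYP-D3(BJ)/def2-TZVP for 124, the other way round for none and too close to call for 12; this pair is one of those counted.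

Turning to a further pair of the class, carry the gap over from B3LYP-D3(BJ)/def2-SVP to B3LYP-D3(BJ)/def2-TZVP unchanged and allow 0.5 kcal/mol, which covers eight cases of ten; against a gap's 0.2 kcal/mol, a barrier's own median move is 3.3 kcal/mol: twice as much or more; how true either level is lies outside these numbers.

Here the gap moves by 0.3 kcal/mol, which is within the allowance of 0.5 kcal/mol; the order of the two is called at B3LYP-D3(BJ)/def2-SVP and too close to call at B3LYP-D3(BJ)/def2-TZVP.

How often such an estimate holds was counted on some computed cases of the class; for further cases it may hold less often.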